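`Br[c:1]1o[cH:5][cH:3][cH:7]1.N/C(=[O+]\[B-](F)(F)F)[CH:6]=[CH2:9]`

Six atoms make up the ring in which the bonds change: C1, C7, C3 and C5 of the furan `Br[c:1]1o[cH:5][cH:3][cH:7]1`, and C6 and C9 of the acrylamide that carries a boron trifluoride unit on its oxygen, `N/C(=[O+]\[B-](F)(F)F)[CH:6]=[CH2:9]`. C1 bears the bromine and is joined to the ring oxygen. C5, on the other side of that oxygen, bears a hydrogen. C6 carries the amide carbon, and C9 is the methylene end of the alkene.

What has to happen can be read from the product `N/C(=[O+]\[B-](F)(F)F)[C@@H:6]1[C@@:1]2(Br)O[C@H:5]([CH:3]=[CH:7]2)[CH2:9]1`. C1-C6 forms and C5-C9 forms. C1-C7 drops to a single bond, C3-C5 drops to a single bond, and C6-C9 drops to a single bond. C7-C3 rises to a double bond. The ring oxygen ends up as a bridge between C1 and C5. The arrangement treated here is endo, with the acrylamide s-cis and the boron anti.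

Three things are open. Do the two new bonds close side by side, or one after the other? Where on the way does the transition state lie? How high is the barrier?

Two conventions are needed for what comes next. For the energies, unless something else is named, an energy here is an electronic energy at B3LYP-D3(BJ)/def2-SVP in the gas phase, and a barrier is counted from the complex of the two partners. For the bonds, bond orders are Wiberg bond orders in the IAO basis and charges are IAO charges.

The place to look on the reactant side of the path is the pair of gaps between the partners, one at the carbon with the bromine and one at the carbon with the hydrogen. In the calculation, at 26% of the stretch of the path in which the bonds change the electronic energy at B3LYP-D3(BJ)/def2-SVP in the gas phase is 12.2 kcal/mol above the complex of the two partners, with C1-C6 at 2.65 Å (bond order 0.10), C5-C9 at 2.16 Å (0.28).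

Which of the two gaps closes ahead of the other over the whole path? Here the computed bond orders speak: along the path C1-C6 lags behind C5-C9.

Where does the top of the path lie? According to the calculation, the transition state lies at 45% of the stretch of the path in which the bonds change.

Is there a resting place on the way, or does the path run through without one? On this the result is plain: the path runs in one stage.

What remains to be looked at is the product end, and there again the same two contacts. On that side, at 96% of the stretch of the path in which the bonds change the electronic energy at B3LYP-D3(BJ)/def2-SVP in the gas phase is 3.2 kcal/mol above the complex of the two partners, with C1-C6 at 1.79 Å (bond order 0.78), C5-C9 at 1.58 Å (0.94).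

Now the height of the barrier. The path's own geometry level yields a barrier of 16.2 kcal/mol in electronic energy above the complex of the two partners at B3LYP-D3(BJ)/def2-SVP in the gas phase. A second energy evaluation on the same structures comes to a barrier of 19.1 kcal/mol in electronic energy above the complex of the two partners at ωB97M-V/def2-TZVP//B3LYP-D3(BJ)/def2-SVP in the gas phase.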